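How far along its path does the saddle point of this step lie, and where does it stand among the steps of its class?

At the reactant end of the path, before any bond has started to change, the step has two separate molecules on its left side, and the whole step is drawn as `O=C1C=C(F)C(=O)[CH:9]=[CH:10]1.C[C:8](=[O:1])[O:6][OH:4]>>O=C1C=C(F)C(=O)[C@@H:9]2[C@H:10]1[O:4]2.C[C:8]([OH:1])=[O:6]`. As drawn, from left to right, this step is an epoxidation of an alkene by a peracid (the Prilezhaev reaction).

The alkene is `O=C1C=C(F)C(=O)[CH:9]=[CH:10]1`. It is a six-membered ring with two ketone carbonyl groups, two ring carbons lying between them on either side, and two ring double bonds. The double bond that reacts joins C9 and C10. Each of these two carbons bears one hydrogen, and each is bonded to a ring carbonyl carbon, a different one for each. The other ring double bond carries the fluorine atom, and its fluorine-bearing carbon is bonded to the carbonyl carbon beside C9. The fluorine atom therefore stands on neither C9 nor C10.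

The peracid is `C[C:8](=[O:1])[O:6][OH:4]`. A methyl group stands on C8, C8 is doubly bonded to O1 and singly bonded to O6, O6 is bonded to O4, and O4 carries H4. At this end of the path, O4 is attached to O6 and H4 and to nothing else.

Three bonds form in this step and two break. O4 is the atom that passes to the alkene: C10-O4 forms, and C9-O4 forms. The C10-C9 bond drops to a single bond. On the peracid side, O4-O6 breaks and O4-H4 breaks, while H4-O1 forms in the same step. O6-C8 rises to a double bond, and C8-O1 drops to a single bond. The methyl group on C8 takes no part in these changes.

At the product end stands `O=C1C=C(F)C(=O)[C@@H:9]2[C@H:10]1[O:4]2`, in which O4 bridges C9 and C10, each of these carbons keeping its hydrogen and its carbonyl neighbour. The double bond with the fluorine atom is drawn unchanged there. This product holds a three-membered ring fused to a six-membered ring. Beside it stands `C[C:8]([OH:1])=[O:6]`, in which the former H4 is on O1 and O6 is the carbonyl oxygen on C8.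

At B3LYP-D3(BJ)/def2-SVP in the gas phase: electronic energies, counted from the complex of the two partners; a bond's progress is the share made of its change in Wiberg bond order between the path's two ends. 22.9 kcal/mol up to the saddle point, -46.8 kcal/mol from end to end of the path. The saddle point has C10-O4 at 1.89 Å (bond order 0.42), C9-O4 at 2.06 Å (bond order 0.32), H4-O1 at 1.45 Å (bond order 0.25), O4-H4 at 1.06 Å (bond order 0.61) and O4-O6 at 1.87 Å (bond order 0.49). There the several forming and breaking bonds have come 36% of their way on the mean; in its class, 120 steps computed alike, the median is 28% and eight of ten lie between 23% and 32%: this step lies over the upper end of that span. Of these steps the half with a reaction energy of -52.6 kcal/mol or under has its saddle points at a median of 27%, the other half at 29%: in this class the bonds have come less far at the saddle points of the more downhill steps; this step is of the less downhill half. Over 87 classes computed alike the classes' saddle points lie at a median of 27% in the most downhill third of the classes, by their median reaction energies (-107.9 kcal/mol to -31.5 kcal/mol), of 39% in the middle third and of 51% in the third at the uphill end (-9.5 kcal/mol to +39.7 kcal/mol); this step's class, at -52.6 kcal/mol, stands in the first third; for related steps textbooks know this direction, the more downhill the earlier the saddle point, as the Hammond postulate. Eight of ten or more of the steps of this step's class keep within 5 points of its median; allow for as much on a next step of the class; less far the more downhill that next step is.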